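`[CuH:3]<-1(<-[C]2N(C(C)=C(C)N2C)C)<-[CH:4](=[CH2:1]1)CN1CCn2cc(C(O[C@H](C)C(C)(C)C)=O)c(c2C1=O)C`

Begin with what stays the same on both sides of the step: the carbene on copper, and the fused bicyclic amide with its ring methyl group and its ester, whose alcohol part ends in a tert-butyl group. That whole amide hangs from C4 through a methylene group, and you can set it aside while you read the metal.

Here is the step: `[CuH:3]<-1(<-[C]2N(C(C)=C(C)N2C)C)<-[CH:4](=[CH2:1]1)CN1CCn2cc(C(O[C@H](C)C(C)(C)C)=O)c(c2C1=O)C>>[Cu:3]([CH2:1][CH2:4]CN1C(c2c(C)c(cn2CC1)C(O[C@@H](C(C)(C)C)C)=O)=O)<-[C]1N(C)C(=C(N1C)C)C`.

Arrows in the drawing mark ligand atoms that lend electrons to the metal, and neighbouring carbons with arrows are held side-on as one unit. The step is the shift of a hydride from copper to the inner carbon of a bound alkene. What sits on copper? The ligands of Cu3 at the start include a tetramethyl imidazolylidene carbene, and beside that carbene you find H3 and the alkene C1-C4. Which atoms move? In the drawing C4-H3 forms, and Cu3-H3 and Cu3-C4 break. Now look at the other side of the drawing: C1 keeps its bond to Cu3, and copper ends up holding the carbene and an alkyl group, with C4 now carrying the former H3.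

Two questions stay open. Which way round does the alkene take the hydrogen? The direction of addition was set by the drawing and not found by the calculation, and the direction with Cu3 on C4 is not covered here. Does the hydride have another target on this molecule, such as the amide or the ester? Whether the hydride would take another group of the molecule first was not examined.

Both energies and geometries were produced by a neural network potential named OrbMol v2; the potential was trained to reproduce ωB97M-V/def2-TZVPD, and geometries and energies carry a correction from a small network, which learned at that level from related steps but from none that leave copper on the end carbon. All three points were calculated as singlets.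

Now the shape. Cu3-H3 is 1.57 Å at the start and 1.61 Å at the saddle, and at the saddle point C4-H3 is 1.64 Å. At the start Cu3-C4 is 2.04 Å, at the saddle point 2.02 Å, while C4-C1 passes from 1.38 Å at the start to 1.45 Å in the transition state. Bond lengths at the end are left out, as too few were checked.

Last, the energies. Barriers count from the starting minimum, in gas-phase electronic energy. The path from copper hydride to copper alkyl crosses a saddle point 8.5 kcal/mol above the start. The barrier is that of one initial conformer. The second minimum sits 29.0 kcal/mol below the first, which gives 37.5 kcal/mol for the reverse step. The electronic energies contain no zero-point energy, while a hydrogen moves in this step. Just this one step of the cycle was calculated.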